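`CC(C)(C)c1ccc(cc1)Nc1c2ccc[cH:1][c:2]2[c:7]([n:9]n1)-[c:8]1[cH:4]ccc2ncc[cH:5][c:6]21`

The groups beside the moving bond C8-C7 belong to a quinoline on the C8 side and a phthalazine on the C7 side, and the phthalazine carries, at the carbon across its ring from C7, an anilino group whose benzene ring bears a tert-butyl group opposite the amino nitrogen: `CC(C)(C)c1ccc(cc1)Nc1c2ccc[cH:1][c:2]2[c:7]([n:9]n1)-[c:8]1[cH:4]ccc2ncc[cH:5][c:6]21`. A neural network potential named OrbMol v2 yielded both energies and geometries. Around C8-C7, C4 bears a hydrogen, C6 belongs to a fused ring, N9 is bare and C2 belongs to a fused ring. The motion is the passage of two linked aromatic rings through one plane. Going through the plane brings C6 past N9 and C4 past C2. A second flat form, C6 beside C2, was left out.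

From the drawing alone, the forecaster saw that each side of the bond carried a hindering fused ring, with the peri hydrogen H5 reaching toward the partner from the quinoline and the peri hydrogen H1 doing the same from the phthalazine. Those hydrogens were taken to hold the rings far from coplanar at the start, while conjugation across the bond gained little and the nitrogen side gave only slight relief, which led the forecaster to a twist somewhat short of perpendicular. In the flat form, the forecaster reasoned, the worst contact, H5 against H1, was avoided, and H4 pressed against H1 instead, an ortho-to-peri clash that forced in-plane bending and some splaying of the bond. On the other edge H5 pointed at the lone pair of N9, a far softer contact that was perhaps even weakly attractive. That left the serious clash on the H4 edge alone, a milder case than the all-carbon binaphthyl analogue, and recovered conjugation in the flat form offset a little more. The distant anilino and tert-butyl groups seemed to matter little. The forecaster therefore committed to a barrier well under that of the binaphthyl.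

The calculation answers this forecast in turn, with the energies first. Numbers mean gas-phase electronic energy, counted from the starting minimum, unless noted. The passage runs through a saddle point 16.1 kcal/mol above the start in electronic energy. The barrier comes from one starting conformer. The guess for the barrier in electronic energy, 15.0 kcal/mol, lay 1.1 kcal/mol too low. The free-energy profile gives 16.9 kcal/mol as the free energy of activation at 298 K (low modes after Grimme). The end minus the start comes to 0.1 kcal/mol in electronic energy, and the two count as level. In free energy at 298 K the end lies at 0.3 kcal/mol against the start. The geometry of the passage comes next. The twist of one ring against the other goes from about 65° in the form it leaves to 11° at the saddle and to about 65° in the form it reaches. The guess for the twist at the start, 72°, lay about 7° too wide. The torsion angle C6-C8-C7-C2 is 168° at the saddle point. C8-C7 is 1.49 Å in the form it leaves, 1.51 Å in the transition state and 1.49 Å in the form it reaches. The angle C4-C8-C7 is 120° in the form it leaves, 121° at the saddle and 120° in the form it reaches. The contacts on each edge complete the account. On the edge where C6 faces N9, the closest contact at the saddle point is H5···N9 at 2.08 Å. Where C4 passes C2, the nearest approach is H4···H1 at 1.62 Å. The potential was built to copy ωB97M-V with def2-TZVPD.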